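`C[N+:4](C)([O-:8])[CH2:9]/[CH:2]=[CH:5]/c1cccc(Cl)c1>>C[N:4](C)[O:8][C@H:5](c1cccc(Cl)c1)[CH:2]=[CH2:9]`

`C[N+:4](C)([O-:8])[CH2:9]/[CH:2]=[CH:5]/C1CC1>>C[N:4](C)[O:8][C@@H:5](C1CC1)[CH:2]=[CH2:9]`

Taken from left to right as drawn, each of the two reactions is a [2,3]-Meisenheimer rearrangement of an allylic amine oxide.

Single change between the two structures: the group on C5, which is 3-chlorophenyl in the 3-chlorophenyl member and cyclopropyl in the cyclopropyl member. The labels are shared, so one account covers both. Left-hand side: an amine oxide, with a formal positive charge on N4 and a formal negative charge on O8. N4 also carries two methyl groups and the methylene carbon C9, and C9 is bonded to C2, which is double-bonded to C5. Right-hand side: N4 and O8 carry no formal charge, C5 bears O8, C2, one hydrogen and the group, and C9 is the methylene end of a vinyl group. C5 is a stereocentre on this side. Bond changes: C5-O8 forms, and C9-N4 breaks. C2-C9 rises to a double bond, and C5-C2 drops to a single bond. Where the changed group sits: directly on C5 on each side, an atom whose bonds change. It is attached there through a ring carbon, and the chlorine of the 3-chlorophenyl member stands further off, on the ring.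

At neither level is a structure relaxed again: reactants and products stand as optimised at B3LYP-D3(BJ)/def2-SVP; one definition serves both members: right-hand side less left-hand side, taken between the reactant and the product, each at its lowest located minimum; lower means more negative or less positive, and a lower member is named only where the two differ by more than 1.0 kcal/mol; what is compared throughout is the electronic reaction energy in the gas phase.

The reaction energies at B3LYP/def2-SVP are -13.7 kcal/mol (the 3-chlorophenyl member) and -15.5 kcal/mol (the cyclopropyl member): a difference of 1.8 kcal/mol, and the cyclopropyl member lies lower.

For the reaction energy at B3LYP-D3(BJ)/def2-SVP the calculation returns -12.5 kcal/mol for the 3-chlorophenyl member and -14.2 kcal/mol for the cyclopropyl member: the cyclopropyl member is lower in reaction energy by 1.7 kcal/mol.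

The difference, the cyclopropyl member's reaction energy less the 3-chlorophenyl member's, is itself a reaction energy: that of a formal exchange, the cyclopropyl member's reaction run forwards and the 3-chlorophenyl member's run backwards.

As the level changes, the 3-chlorophenyl member's reaction energy shifts by +1.2 kcal/mol, the cyclopropyl member's by +1.3 kcal/mol; the difference was -1.8 kcal/mol and becomes -1.7 kcal/mol: a change of 0.1 kcal/mol.

For this class the count runs over 128 pairs, which draw on 81 reactions: a pair's difference changes by a median of 0.6 kcal/mol, against 2.2 kcal/mol for a reaction energy alone, both as sizes; in eight pairs out of ten the change is 1.2 kcal/mol or less; 86 pairs can be ranked at B3LYP/def2-SVP, and at B3LYP-D3(BJ)/def2-SVP the ranking is unchanged in 72, reversed in none and lost, as too close, in 14; this pair was itself counted for the class.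

If a further pair from the class is to be judged, estimate the difference at B3LYP-D3(BJ)/def2-SVP by the one at B3LYP/def2-SVP; eight times out of ten the two lie within 1.2 kcal/mol; the lower member stays the lower in 72 of 86 pairs that can be ranked; one reaction energy alone shifts by 2.2 kcal/mol in the median, at least double the 0.6 kcal/mol of a difference; the counts compare one setting with the other and give no verdict on either level.

The rule, applied to this pair, misses by 0.1 kcal/mol, within the 1.2 kcal/mol allowed; at B3LYP/def2-SVP as at B3LYP-D3(BJ)/def2-SVP, the lower reaction energy belongs to the cyclopropyl member.

How often such an estimate holds was counted on some computed cases of the class; for further cases it may hold less often.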